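A: Here is the drawing: `[CH:3]1([N:2](Cc2ccc3c(c2)cccc3)CC2CNC2)[CH2:5][CH2:7][CH2:4][CH2:1][CH2:6]1`. Start at the naphthalene end, where a methylene link leads to N2.

B: N2 also holds a second methylene, running to an azetidine ring with its nitrogen bearing hydrogen. The third bond of N2 goes to C3.

A: C3 belongs to the moving ring, C3-C5-C7-C4-C1-C6, and C6 bonds back to C3. Every other ring carbon is a plain methylene.

B: The step is a cyclohexane ring leaving its chair.

A: Where do the geometries come from?

B: The origin of the structures and energies is OrbMol v2 (a neural network potential).

A: How does N2 stand on C3, and where does the ring go?

B: N2 on C3 is equatorial in the starting chair. From the chair the ring moves to a boat-like form.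

A: How does the pucker run along the path?

B: The total pucker of the ring reads 0.58 Å at the top of the barrier, against 0.57 Å in the chair and 0.76 Å in the boat-like form.

A: What reference stands behind those geometries?

B: The potential imitates ωB97M-V with def2-TZVPD.

A: What does the step cost?

B: Gas-phase electronic energy is meant, counted from the starting minimum. The ring needs a climb of 10.3 kcal/mol to the saddle point. A single initial conformer stands behind the barrier.

A: Where does the step finish?

B: The step ends 5.9 kcal/mol above its start. The profile gives 4.4 kcal/mol for the reverse step.

A: This is the first leg of a ring inversion; the way on to the other chair was not computed.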